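`N#CC[N:4]=[N+:2]=[N-:9].C[C:7](C#N)=[CH2:1]`

Five atoms make up the ring in which the bonds change: N4, N2 and N9 from the azide, C7 and C1 from the alkene. The azide is `N#CC[N:4]=[N+:2]=[N-:9]`, a chain of three nitrogens on a cyanomethyl group. That group is a methylene carrying a cyano group, and its methylene is bonded to N4, which makes N4 the substituted end of the chain. N2 is the middle nitrogen, drawn with the positive formal charge, and N9 is the bare end, drawn with the negative one. The alkene is `C[C:7](C#N)=[CH2:1]`. Its double bond runs from C7 to C1. C7 carries a methyl group and a cyano group, and C1 is an unsubstituted methylene end.

The whole step is drawn as `N#CC[N:4]=[N+:2]=[N-:9].C[C:7](C#N)=[CH2:1]>>C[C@:7]1(C#N)[N:4](CC#N)[N:2]=[N:9][CH2:1]1`. The new bond N4-C7 forms, joining the substituted nitrogen of the azide to the substituted carbon of the alkene. The new bond N9-C1 forms, joining the bare end of the azide to the methylene end of the alkene. N4-N2 drops to a single bond, and C7-C1 drops to a single bond.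

The product is `C[C@@:7]1(C#N)[CH2:1][N:9]=[N:2][N:4]1CC#N`, a five-membered ring of three nitrogens and two carbons. N2 and N9 are joined by a double bond in this ring. The cyanomethyl group stays on N4, whose three single bonds go to N2, to C7 and to the methylene of that group. C7 keeps its methyl and cyano groups, and its two ring neighbours are N4 and C1, which gives it four different groups. C1 is now the ring methylene between C7 and N9. Both cyano groups come through the step as they were drawn at the start.

A card of this reaction's class is counted over 47 reactions that we have computed ourselves, each with a path that joins its two ends; each is, as drawn, a 1,3-dipolar cycloaddition of an azide to an alkene; all of them are computed here along the path that bonds the substituted carbon of the alkene to the substituted nitrogen of the azide, and pair an azide with a 1,1-disubstituted alkene. The level is ωB97M-V/def2-TZVP//B3LYP-D3(BJ)/def2-SVP in the gas phase, the energies are electronic, and a barrier counts from the separated molecules. From 16.1 kcal/mol to 21.1 kcal/mol run the middle eight tenths of the card's barriers; the median of all is 18.1 kcal/mol. How far such an estimate carries, the members show: left out in turn and given the median of the others, they are missed by 2.1 kcal/mol on the mean; for 57% of them the estimate lies within two kcal/mol. The card's estimate for this reaction, made without it, comes to 18.1 kcal/mol. The calculation gives a barrier of 19.2 kcal/mol. This barrier lies inside the span in which eight of ten of the card's barriers lie. The estimate is 1.1 kcal/mol too low; this miss is smaller than the card's mean error, 2.1 kcal/mol. At the saddle point, N4-C7: between 2.15 Å and 2.27 Å in eight of ten of the card's reactions, 2.20 Å by the card's estimate, 2.20 Å in the calculation; N9-C1: between 1.99 Å and 2.12 Å in eight of ten of the card's reactions, 2.06 Å by the card's estimate, 2.04 Å in the calculation. The saddle point is early, judged by how far the bond changes have come.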